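On the board we have `C=[C:7]1C[N:2](O)[CH2:13][O:14]1>>[O:14]=[CH2:13].C=[C:7]1C[N:2]1O`, the first reaction, and `C=[C:4]([C:9](N)=O)[NH:12][CH:3](O)[OH:1]>>O[CH:3]=[O:1].N[CH:9]=O.C=[C:4]=[NH:12]`, the second reaction. Each drawing has one molecule on the left and separate molecules on the right, and the labels mark the atoms whose bonds change. We stay with the drawings for a while, reading each one atom by atom, and we start with the first reaction.

What goes in is `C=[C:7]1C[N:2](O)[CH2:13][O:14]1`, a five-membered ring. Walking round it, we go from C7 through an unlabelled methylene carbon to N2, on to C13, on to O14, and back to C7. C7 is a ring carbon with a double bond out of the ring to a terminal methylene group, and the same carbon holds the ring oxygen O14. N2 is a ring nitrogen with three bonds, two to ring carbons and one to the oxygen of a hydroxyl group. C13 is a methylene carbon held between N2 and O14, so one carbon here bears both a nitrogen and an oxygen. We can count the bonds to hydrogen straight off the structure: two on the terminal methylene group, two on the unlabelled ring carbon, two on C13 and one on the hydroxyl oxygen, seven in all.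

Now the changes. N2-C7 forms, a new bond across the ring. C7-O14 breaks. C13-N2 breaks. C13-O14 rises to a double bond. These four bonds run among the four atoms N2, C7, O14 and C13, and at the transition state the reacting atoms form a ring of four atoms. Looking at where the atoms end up, C13 and O14 leave the ring and stand alone as `[CH2:13]=[O:14]`, formaldehyde, with a carbonyl group that the reactant does not have. The remaining atoms make up `C=[C:7]1C[N:2]1O`, where C7, the unlabelled methylene carbon and N2 are joined in a three-membered ring. The terminal methylene group is still on C7 and the hydroxyl group is still on N2. C7 has exchanged its oxygen partner O14 for N2, and N2 has exchanged C13 for C7. Every hydrogen stays on the atom that carries it at the start. One five-membered ring goes in, and a three-membered ring and a carbonyl group come out.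

All barriers here stand at ωB97M-V/def2-TZVP on geometries from B3LYP-D3(BJ)/def2-SVP in the gas phase; each barrier is counted from the minimum at the reactant end of the path. A frequency calculation at B3LYP-D3(BJ)/def2-SVP gives the zero-point and thermal terms; the temperature is 298.15 K. For the first reaction, in kcal/mol: 85.8 in electronic energy, 82.3 with zero-point energy, 82.8 as an enthalpy, 81.6 as a free energy (harmonic, 1 atm), 81.9 as a free energy (low modes after Grimme, 1 M).

The second reaction begins with `C=[C:4]([NH:12][CH:3](O)[OH:1])[C:9](N)=O`, an open chain with no ring anywhere. C4 is the hub of it, with a double bond to a terminal methylene group, a single bond to C9 and a single bond to N12. C9 is the carbon of a primary amide, bearing a carbonyl oxygen and an amino group. N12 carries one hydrogen and links C4 to C3. C3 carries one hydrogen and two oxygens, one of them an unlabelled hydroxyl group and the other O1, which holds H1. Counting the bonds to hydrogen in the same way, we find two on the terminal methylene group, two on the amino group, one on N12, one on C3, one on the unlabelled hydroxyl oxygen and O1-H1, eight in all.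

The changes here spread along the chain. C3-N12 breaks. C9-C4 breaks. O1-H1 breaks. C9-H1 forms, the one new bond of the step. C3-O1 rises to a double bond. N12-C4 rises to a double bond. Walking through the atoms involved, we pass H1, O1, C3, N12, C4 and C9, and at the transition state the reacting atoms form a ring of six atoms. H1 leaves O1 and ends on C9. Three molecules come out. C3 and O1 end up in `[O:1]=[CH:3]O`, formic acid, with the unlabelled hydroxyl group still on C3. C9 ends up in `NC=O`, formamide, keeping its carbonyl oxygen and amino group and now holding the former H1. C4 and N12 end up in `C=[C:4]=[NH:12]`, a ketenimine, with the terminal methylene group still on C4 and two double bonds in a row.

From electronic energy to free energy, the second reaction's barrier in kcal/mol reads 84.0 (electronic energy), 77.7 (zero-point energy added), 78.1 (enthalpy), 77.0 (free energy, harmonic, 1 atm), 77.1 (free energy, low modes after Grimme, 1 M).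

Side by side on the board, one or more of the bonds that form or break in the second reaction end at a hydrogen atom, in the first reaction none does; both start from one molecule and end as more than one; the two are paired because their electronic barriers lie within 5.0 kcal/mol, their heavy atoms within three, they share no molecule and are not of one class.

Reading the two left-hand sides, we see neutral molecules that each hold a hydroxyl group and a terminal methylene group, and in both reactions that methylene group comes through into a product with its double bond intact. Each reaction also makes a carbonyl group that was absent at the start. In the first reaction it appears on C13, in a molecule that leaves the ring. In the second reaction it appears on C3, in a molecule cut from the chain. The drawings part in other ways. The first reaction starts from a ring and ends with a ring, and its one new bond joins nitrogen to carbon. The second reaction starts from a chain and ends with three fragments of it, and its one new bond joins carbon to hydrogen. Nitrogen also ends differently: in the first reaction it holds two ring carbons and a hydroxyl group, and in the second reaction it holds a double bond to carbon and one hydrogen.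

A move of the standard state from 1 atm to 1 M changes neither free-energy barrier: one species goes in and one saddle point comes out in each reaction. What is left of the last step once the standard state is set aside, about +0.3 in the first reaction and about +0.2 kcal/mol in the second, is the low modes' treatment after Grimme.

In electronic energy the first reaction's barrier is the higher by 1.8 kcal/mol, in free energy (low modes after Grimme, 1 M) by 4.8 kcal/mol: the gap has grown by 3.0 kcal/mol. Step by step, the first reaction's barrier less the second's changes by +2.8 with zero-point energy, by +0.1 on the way to enthalpy, by -0.1 on the way to free energy and by +0.2 kcal/mol in the last step: together +3.0 kcal/mol, from +1.8 kcal/mol in electronic energy to +4.8 kcal/mol in free energy (low modes after Grimme, 1 M); a plus raises the first reaction's barrier against the second's. No other step moves the gap as far as zero-point energy does; among pairs of this kind (a hydrogen at the changing bonds in one reaction alone; both from one molecule to more than one) drawn as this one is, computed alike, in which one step leads at all, it is that step in 81 of every 100. Zero-point energy shifts the second reaction's barrier by -6.3 and the first reaction's by -3.5 kcal/mol; 2.8 kcal/mol lies between the two steps, and the lower one is the second reaction's.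

O1-H1 sits in the second reaction as drawn at the end of the chain, the hydroxyl bond of the oxygen on C3. In the calculation, the first reaction has seven modes above 2,500 cm-1 in the reactant and seven at the saddle point; the second has eight and seven; in both the first count equals the number of bonds to hydrogen atoms; O1-H1, the one bond to hydrogen that breaks in the second reaction, stands beside one such mode that is missing at its saddle point; the first reaction has no bond to hydrogen that breaks and keeps every such mode. For the stretches of the bonds to hydrogen and for everything else, the first reaction's zero-point step has -0.3 from the modes above 2,500 cm-1 and -3.2 kcal/mol from all other modes together, the second's -5.5 and -0.8 kcal/mol: the part of the modes above 2,500 cm-1 is the lower in the second reaction, by 5.2 kcal/mol. Our pair moves H1 from O1 to C9 in the second reaction alone, and as in 82 of 100 pairs of this kind, the reaction with a hydrogen among the atoms whose bonds form or break has the lower zero-point step; this share is counted over all pairs of the kind, and asks only which zero-point step is the lower. The modes above 2,500 cm-1 are the stretches of the bonds to hydrogen; in the second reaction the hydrogen whose bond breaks has no such stretch at the saddle point, and that stretch's zero-point energy comes off the barrier; all other modes together take back 2.4 kcal/mol of the 5.2 kcal/mol that the modes above 2,500 cm-1 put between the two zero-point steps.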